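`C[C:7]1=[N+:6]([CH3:3])[C@@H]1[C-:1]=O`

The bond C3-C1 has to form. The bond C3-N6 has to break, in the reaction `C[C:7]1=[N+:6]([CH3:3])[C@@H]1[C-:1]=O>>C[C:7]1=[N:6]C1[C:1](=O)[CH3:3]`. A carbon-carbon bond forms and a carbon-nitrogen bond breaks: this step and the other members of its class, steps that start from one molecule, taken from a public data set and computed anew, share this pattern of bonds. Membership goes by the changing bonds and by which of them share an atom, not by what else the molecule bears; the largest member has 10 non-hydrogen atoms.

The reactant is a single molecule that carries two formal charges, a positive one on N6 and a negative one on C1. Its core is a three-membered ring of N6, C7 and one unlabelled carbon, with a double bond between C7 and N6. Outside the ring, C7 bears a methyl group and N6 bears the methyl carbon C3. The unlabelled ring carbon holds one hydrogen, is drawn as a stereocentre, and bears C1 as its substituent. C1 has only two neighbours: that ring carbon and a doubly bonded oxygen. N6 and C1 are not bonded to each other, but they share the unlabelled ring carbon as a neighbour. C3-N6 breaks and the new bond C3-C1 forms in the same step, with C3 keeping its three hydrogens. In the product, C1 is the carbonyl carbon of an acetyl group, bonded to C3, the oxygen and the ring carbon. N6 now bears no methyl group and is neutral, and the product has no formal charges.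

In this class one molecule passes through the saddle point; level, geometries and harmonic frequencies: B3LYP-D3(BJ)/def2-SVP; an ideal gas, 298.15 K, 1 atm; barriers count from the minimum at the reactant end of the path. Zero-point energy, thermal enthalpy and entropy all change on the way up; the first two changes, and minus the temperature times the third, make the electronic barrier a free energy of activation. The electronic barrier of this step, 17.2 kcal/mol, becomes 15.7 kcal/mol in free energy: the correction amounts to -1.5 kcal/mol. 135 steps counted for the class: a median correction of -1.6 kcal/mol, four in five between -3.1 kcal/mol and -0.2 kcal/mol; this step's correction lies inside that range. The rule to carry over: electronic barrier less 1.6 kcal/mol gives the barrier in free energy, within 1.5 kcal/mol for at least four in five counted steps. Applied here the rule yields 15.6 kcal/mol, the calculation 15.7 kcal/mol; that leaves 0.1 kcal/mol, which is inside the margin.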